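The propyl member is `CCC[C@@H:9]([CH2:2][CH:6]=[CH2:8])[CH:7]=[CH2:5]>>CCC/[CH:9]=[CH:7]\[CH2:5][CH2:8][CH:6]=[CH2:2]`. The nitro member is `O=[N+]([O-])[C@H:9]([CH2:2][CH:6]=[CH2:8])[CH:7]=[CH2:5]>>O=[N+]([O-])/[CH:9]=[CH:7]\[CH2:5][CH2:8][CH:6]=[CH2:2]`. Taken from left to right as drawn, the one reaction is a Cope rearrangement and so is the other.

The same six labelled carbons, C2, C5, C6, C7, C8 and C9, carry the bond changes in both members. On the left-hand side of each stands an open chain in which C9 is a stereocentre bearing C2, C7, a hydrogen and one further group. On the right-hand side stands an open chain running from C9 through C7, C5, C8 and C6 to C2. C8-C5 forms and C2-C9 breaks. C8-C6 and C7-C5 each drop to a single bond, and C6-C2 and C9-C7 each rise to a double bond. The one group changed is the further group on C9: a propyl group in the propyl member, a nitro group in the nitro member. On each side it sits directly on C9, an atom whose bonds change.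

At neither level is a structure relaxed again: reactants and products stand as optimised at B3LYP-D3(BJ)/def2-SVP; a difference of 1.0 kcal/mol or less is too close to call; above that, the lower reaction energy is the more negative or less positive one; either member's reaction energy is a difference between the reactant and the product, each at its lowest located minimum: right-hand side less left-hand side; only the level changes; the reaction energies stay electronic and in the gas phase. The propyl member has a reaction energy of -0.4 kcal/mol at M06-2X/def2-TZVP, the nitro member one of 2.5 kcal/mol: a difference of 2.9 kcal/mol, and the propyl member lies lower. The propyl member's reaction energy at ωB97M-V/def2-TZVP amounts to 0.0 kcal/mol, the nitro member's to 2.8 kcal/mol, so that the propyl member lies 2.8 kcal/mol lower. Run the nitro member's reaction forwards and the propyl member's backwards, on paper: the energy of that exchange is the nitro member's reaction energy less the propyl member's. Putting ωB97M-V/def2-TZVP in place of M06-2X/def2-TZVP shifts the propyl member's reaction energy by +0.4 kcal/mol and the nitro member's by +0.3 kcal/mol; the difference between the two changes by 0.1 kcal/mol, from +2.9 kcal/mol to +2.8 kcal/mol. Within the class (247 counted pairs from 191 reactions), signs aside, the median is 0.4 kcal/mol for a reaction energy's shift and 0.4 kcal/mol for a difference's change, and 0.7 kcal/mol bounds the change in eight pairs out of ten; for the 178 pairs that can be ranked at M06-2X/def2-TZVP, the ranking at ωB97M-V/def2-TZVP is the same in 159, reversed in none and too close to call in 19; that count includes this pair. In the case of one more pair from this class, estimate the difference at ωB97M-V/def2-TZVP by the one at M06-2X/def2-TZVP; eight times out of ten the two lie within 0.7 kcal/mol; the lower member stays the lower in 159 of 178 pairs that can be ranked; in this class one reaction energy alone shifts no more than a difference changes: 0.4 kcal/mol against 0.4 kcal/mol in the median; whether either level is right in itself, these counts do not say. Carried over unchanged, this pair's difference would be off by 0.1 kcal/mol, within the 0.7 kcal/mol allowed; the propyl member stays the lower member, at M06-2X/def2-TZVP and at ωB97M-V/def2-TZVP.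

How often such an estimate holds was counted on some computed cases of the class; for further cases it may hold less often.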